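`[H]/N=[CH:3]\[O:1][CH3:4]`

Student: How far does the barrier of this fragmentation depend on the level at which it is evaluated?

Tutor: Look at the ring of atoms in which the bonds change. At the saddle point the reacting atoms C3, O1, C4 and H4 form a ring of four atoms. The starting molecule is `[H]/N=[CH:3]\[O:1][CH3:4]`. Here O1 links the imine carbon C3 to the methyl carbon C4, and H4 is one of the hydrogens on C4. The products are `[O:1]=[CH2:4]` and `N=[CH2:3]`. Reading the two sides against each other tells you what has to happen. C4-H4 breaks. C3-H4 forms. C3-O1 breaks. C4-O1 rises to a double bond. So one hydrogen crosses from the methyl carbon to the imine carbon, and the oxygen stays with the carbon that gave the hydrogen away.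

The structures say which bonds change, and they are silent on the cost. How high is the climb to that four-membered ring? Where does the product pair lie against the starting molecule? And what does each of the other levels give on the same set of optimised structures? Before any value, a word on conventions: energies are given in electronic energy at B3LYP-D3(BJ)/def2-SVP in the gas phase, unless something else is named, and a barrier is counted from the minimum at the reactant end of the path.

The saddle point and the minima on both sides were optimised at that level, and every other level is a single point on those structures. For the whole series of barriers, keeping the structures of the saddle point and of the minima on both sides as B3LYP-D3(BJ)/def2-SVP gave them, the barrier in electronic energy above the minimum at the reactant end of the path in the gas phase is 87.5 kcal/mol at B3LYP-D3(BJ)/def2-SVP, 87.6 kcal/mol at B3LYP/def2-SVP, 91.7 kcal/mol at M06-2X/def2-TZVP and 89.8 kcal/mol at ωB97M-V/def2-TZVP.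

Begin with the pair of levels that share everything but the dispersion term: at B3LYP-D3(BJ)/def2-SVP, in electronic energy, the D3(BJ) dispersion term moves the barrier, counted from the minimum at the reactant end of the path, by 0.2 kcal/mol, which counts as about the same. For the energy between the two ends, the geometry's own level gives a reaction energy of 22.1 kcal/mol in electronic energy between the minima at the two ends of the path at B3LYP-D3(BJ)/def2-SVP in the gas phase. Its partner in the pair yields a reaction energy of 21.4 kcal/mol in electronic energy between the minima at the two ends of the path at B3LYP/def2-SVP//B3LYP-D3(BJ)/def2-SVP in the gas phase.

Now come the two levels with the other basis set. As for the barrier, going from B3LYP-D3(BJ)/def2-SVP to M06-2X/def2-TZVP//B3LYP-D3(BJ)/def2-SVP, in electronic energy in the gas phase, raises the barrier, counted from the minimum at the reactant end of the path, by 4.2 kcal/mol. The fragmentation itself comes with a reaction energy of 25.0 kcal/mol in electronic energy between the minima at the two ends of the path at M06-2X/def2-TZVP//B3LYP-D3(BJ)/def2-SVP in the gas phase.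

That leaves one level. Here going from B3LYP-D3(BJ)/def2-SVP to ωB97M-V/def2-TZVP//B3LYP-D3(BJ)/def2-SVP, in electronic energy in the gas phase, raises the barrier, counted from the minimum at the reactant end of the path, by 2.3 kcal/mol. The product pair is placed by a reaction energy of 22.5 kcal/mol in electronic energy between the minima at the two ends of the path at ωB97M-V/def2-TZVP//B3LYP-D3(BJ)/def2-SVP in the gas phase.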